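How high is the barrier when this sulfur ring opens, and which number should I quote as "the barrier"?

Begin with the drawing: `CO[C@@H:4]1[CH:6]=[CH:1][S:5]1>>CO/[CH:4]=[CH:6]/[CH:1]=[S:5]`. The reactant holds a four-membered ring. The methoxy group sits on C4, which also carries a hydrogen and is bonded to S5. Next to C4 stands C6, joined to C1 by the double bond of the ring, and C1 closes back to S5. In the drawn product the chain is open, with the methoxy group on C4 at one end and S5 at the other. S5-C4 breaks, C6-C4 rises to a double bond, S5-C1 rises to a double bond, and C1-C6 drops to a single bond.

The step drawn here, read from left to right, is a four-electron ring opening of a 2H-thiete.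

From these structures, what would one expect? The forecaster reasoned that the methoxy oxygen on C4 should donate into the breaking bond and weaken it. Sulfur's long and weak bonds should also let this ring bond break more easily than a carbon-carbon bond would. The forecaster concluded that the barrier should lie below that of an all-carbon ring of this type. For the overall step, the forecaster reasoned that opening the ring and gaining conjugation should favour the open form, but it expected the weak new carbon-sulfur pi bond to cancel much of that gain. The forecaster expected the methoxy group to add push-pull conjugation in the open product, and it expected the step to run downhill.

One convention comes first: what follows is electronic energy at ωB97M-V/def2-TZVP on geometries from B3LYP-D3(BJ)/def2-SVP in the gas phase wherever nothing else is named, with each barrier counted from the reactant at its lowest located minimum. On that convention the calculation finds a barrier of 13.5 kcal/mol in electronic energy above the reactant at its lowest located minimum at ωB97M-V/def2-TZVP//B3LYP-D3(BJ)/def2-SVP in the gas phase. The blind forecast of 24.0 kcal/mol for the barrier in electronic energy above the reactant at its lowest located minimum at ωB97M-V/def2-TZVP//B3LYP-D3(BJ)/def2-SVP in the gas phase lies 10.5 kcal/mol over the calculated value.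

Now take the kinds of energy in turn. Zero-point motion brings a barrier of 12.8 kcal/mol in electronic energy with zero-point energy above the reactant at its lowest located minimum at ωB97M-V/def2-TZVP//B3LYP-D3(BJ)/def2-SVP in the gas phase. The next rung holds a barrier of 12.6 kcal/mol in enthalpy above the reactant at its lowest located minimum at ωB97M-V/def2-TZVP//B3LYP-D3(BJ)/def2-SVP in the gas phase. After that stands a barrier of 12.7 kcal/mol in free energy (harmonic, 1 atm) above the reactant at its lowest located minimum at ωB97M-V/def2-TZVP//B3LYP-D3(BJ)/def2-SVP in the gas phase. With the low modes treated separately, the figure is a barrier of 12.7 kcal/mol in free energy (low modes after Grimme, 1 atm) above the reactant at its lowest located minimum at ωB97M-V/def2-TZVP//B3LYP-D3(BJ)/def2-SVP in the gas phase.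

The standard state of a free energy for dissolved species is the reference concentration at which each species is taken to stand. Set to that reference, the harmonic treatment gives a barrier of 12.7 kcal/mol in free energy (harmonic, 1 M) above the reactant at its lowest located minimum at ωB97M-V/def2-TZVP//B3LYP-D3(BJ)/def2-SVP in the gas phase. The low-mode treatment gives a barrier of 12.7 kcal/mol in free energy (low modes after Grimme, 1 M) above the reactant at its lowest located minimum at ωB97M-V/def2-TZVP//B3LYP-D3(BJ)/def2-SVP in the gas phase.

Where does the count start? The path itself ends in a minimum on the reactant side, and that minimum is a starting point of its own. Here the climb comes out as a barrier of 13.5 kcal/mol in electronic energy above the minimum at the reactant end of the path at ωB97M-V/def2-TZVP//B3LYP-D3(BJ)/def2-SVP in the gas phase.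

Where does the step lead? The calculation puts the two ends of the path at a reaction energy of -8.7 kcal/mol in electronic energy between the minima at the two ends of the path at ωB97M-V/def2-TZVP//B3LYP-D3(BJ)/def2-SVP in the gas phase. A further figure for the step is a reaction energy of -14.9 kcal/mol in electronic energy between the minima at the two ends of the path at B3LYP-D3(BJ)/def2-SVP in the gas phase. Last comes a reaction energy of -10.6 kcal/mol in electronic energy between the separate, relaxed molecules of the two sides at ωB97M-V/def2-TZVP//B3LYP-D3(BJ)/def2-SVP in the gas phase. The blind forecast of -8.0 kcal/mol for the reaction energy in electronic energy between the separate, relaxed molecules of the two sides at ωB97M-V/def2-TZVP//B3LYP-D3(BJ)/def2-SVP in the gas phase lies 2.6 kcal/mol over the calculated value.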